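The question is which bonds change in this step and what barrier belongs to it. The reaction as drawn is `C[C:2]#[C:6]C.COC(OC)[S:7][OH:9]>>COC(OC)[S@@:7](/[C:6](C)=[CH:2]/C)=[O:9]`. In the alkyne `C[C:2]#[C:6]C`, each of the triply bonded carbons C2 and C6 bears one methyl group. In the sulfenic acid `COC(OC)[S:7][OH:9]`, S7 bears a carbon that carries two methoxy groups and one hydrogen, and S7 is singly bonded to O9, which bears H9. The product is `COC(OC)[S@@:7](/[C:6](C)=[CH:2]/C)=[O:9]`. As drawn, from left to right, this step is a syn addition of a sulfenic acid to an alkyne over five centres, giving the vinyl sulfoxide. H9 passes from O9 to C2: the O9-H9 bond breaks and the C2-H9 bond forms. On the other alkyne carbon, the C6-S7 bond forms. C2-C6 is a triple bond in the alkyne and a double bond in the vinyl sulfoxide. C2 then bears its methyl group and the former H9, and C6 bears its methyl group and S7. As drawn, H9 and S7 stand cis across that double bond. The sulfur-oxygen bond is drawn single in the sulfenic acid and double in the vinyl sulfoxide, where S7 is bonded to C6, O9 and the carbon with the two methoxy groups. The barriers told here are electronic energies, all at B3LYP-D3(BJ)/def2-SVP; each barrier stands above the separated molecules; nothing was optimised in a solvent model: the gas-phase geometries are kept, and the energy in such a model is computed on them as they are. The barrier of this step is 10.2 kcal/mol in the gas phase, 13.2 kcal/mol in a conductor-like polarizable continuum model of acetonitrile: the change of medium shifts the barrier by +3.0 kcal/mol. Taking the 338 counted steps of the class together, a median shift of +3.0 kcal/mol is found, and a span of +2.3 kcal/mol to +3.7 kcal/mol for eight of ten; this step, itself counted, lies within that span. With a further step of the class in view, the estimate of the barrier in the conductor-like model of acetonitrile is the value in the gas phase plus 3.0 kcal/mol; that estimate has a margin of 0.7 kcal/mol (so far does the span reach from its median); the margin speaks of the shift alone and leaves open whether the continuum model is right. For the step at hand, 10.2 kcal/mol plus 3.0 kcal/mol gives 13.2 kcal/mol, the very value computed in the conductor-like model of acetonitrile, to the tenth; without the 3.0 kcal/mol of the rule the gap is 3.0 kcal/mol.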